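We start at the reactant end of the path, before any bond has started to change, and write the step on the board: `Clc1ccc([C:8]#[N+:7][S-:3])cc1.CC[C:9]#[CH:5]>>CC[c:9]1[c:8](-c2ccc(Cl)cc2)[n:7][s:3][cH:5]1`. As drawn, from left to right, this step is a 1,3-dipolar cycloaddition of a nitrile sulfide to an alkyne.

On the left stands the nitrile sulfide. C8 carries a chlorophenyl group and is triply bonded to N7. N7 bears the formal positive charge, and S3, bonded to N7, bears the formal negative charge. Beside it stands the alkyne, with C9 and C5 joined by a triple bond. C9 carries an ethyl group, and C5 carries a hydrogen.

Now the right-hand side. The product as drawn holds a five-membered ring. Walking round it we meet C9, C8, N7, S3 and C5. The chlorophenyl group stays on C8, and the ethyl group stays on C9. Counting atoms on the two sides, every atom on the left turns up again on the right. Reading one side against the other, two bonds form: C8-C9 is a new bond, and S3-C5 is a new bond. C8-N7 and C9-C5, each drawn triple on the left, stand in the ring on the right.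

Two conventions go on the board now. Bond orders are Wiberg bond orders in the IAO basis and charges are IAO charges. Unless something else is named, an energy here is an electronic energy at B3LYP-D3(BJ)/def2-SVP in the gas phase, and a barrier is counted from the complex of the two partners.

Where on the path does the transition state lie? The transition state comes at 25% of the stretch of the path in which the bonds change. And how high is it? The climb comes out as a barrier in electronic energy above the complex of the two partners at B3LYP-D3(BJ)/def2-SVP in the gas phase that comes to 15.7 kcal/mol. Beside it stands a barrier in electronic energy above the complex of the two partners at ωB97M-V/def2-TZVP//B3LYP-D3(BJ)/def2-SVP in the gas phase that comes to 18.0 kcal/mol.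

How does the transition state rate by the progress of the bonds? Judged by how far the bond changes have come, the transition state is early. Do C8-C9 and S3-C5 change together, or one after the other? S3-C5 and C8-C9 are about equally far along at the transition state. And where does each of them reach the midpoint of its change? C8-C9 reaches half of its change at 46% of the stretch of the path in which the bonds change, and S3-C5 reaches half of its change at 47% of that stretch. In how many stages does the path run? The path runs in one stage.

We put our finger on C8-C9 and S3-C5 again. 49% into the stretch of the path in which the bonds change, the electronic energy at B3LYP-D3(BJ)/def2-SVP in the gas phase stands at 3.0 kcal/mol above the complex of the two partners; C8-C9 is 1.93 Å long (bond order 0.67), S3-C5 is 2.45 Å long (0.64). The same two bonds, C8-C9 and S3-C5, are what we read next. 98% into that stretch the energy stands at -54.9 kcal/mol; C8-C9 is 1.48 Å long (bond order 1.15), S3-C5 is 1.87 Å long (1.11). At 98% of that stretch the path is not yet at its end: the energy there lies 16.0 kcal/mol above the minimum at the product end of the path. The calculation gives a reaction energy in electronic energy between the minima at the two ends of the path at B3LYP-D3(BJ)/def2-SVP in the gas phase that comes to -70.9 kcal/mol. On the same geometries the more reliable ωB97M-V/def2-TZVP gives this step a reaction energy of -79.1 kcal/mol.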